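`CCC=[C:9]=[O:5].C[C:1](Cl)=[C:6]=O`

Which bonds have to be made and which have to give way between C1, C6, O5 and C9 in `CCC=[C:9]=[O:5].C[C:1](Cl)=[C:6]=O>>CC/C=[C:9]1/[O:5][C:6](=O)[C@:1]1(C)Cl`? As drawn, from left to right, this step is a [2+2] cycloaddition of two ketenes to a 4-alkylidene beta-lactone (the diketene type).

Two bonds form, C1-C9 and C6-O5. No bond breaks as drawn: C1-C6 drops to a single bond, and C9-O5 drops to a single bond. Each of the two new bonds links one molecule to the other, and each of the two bonds that drop to single lies within one molecule.

Where do these four atoms sit in the two ketenes? In `CCC=[C:9]=[O:5]`, C9 is the central carbon, double-bonded to O5 and to a carbon that bears an ethyl group and a hydrogen. In `C[C:1](Cl)=[C:6]=O`, C6 is the central carbon, double-bonded to an unlabelled oxygen and to C1, the end carbon of that ketene.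

What else sits at these atoms? C1 bears a methyl group and a chlorine atom. C6 and C9 carry no further group, and O5 is bonded to C9 alone.

What is new in `CC/C=[C:9]1/[O:5][C:6](=O)[C@:1]1(C)Cl`? It holds a four-membered ring made of C1, C6, O5 and C9. C1 now bears four single bonds, to C6, C9, the methyl group and the chlorine atom, and it is drawn as a stereocentre. C6 now bears O5 and keeps its double bond to the unlabelled oxygen. C9 now bears C1 and O5 in the ring, and its double bond to the carbon with the ethyl group stands outside the ring.

Counted from the separated molecules: electronic energies, gas phase, geometries from B3LYP-D3(BJ)/def2-SVP throughout. 18.3 kcal/mol at B3LYP-D3(BJ)/def2-SVP, 21.7 kcal/mol at ωB97M-V/def2-TZVP: this step's barrier moves by +3.4 kcal/mol between the two. The class's own record, 266 steps computed alike: a median move of +2.4 kcal/mol, eight of ten from +0.7 kcal/mol to +3.4 kcal/mol: this step lies at the upper edge of that span. The barrier at B3LYP-D3(BJ)/def2-SVP with the class's median added came within 1.7 kcal/mol of the barrier at ωB97M-V/def2-TZVP in eight of ten or more of these steps: allow for as much on a next step of the class. On this step itself 18.3 kcal/mol with the median added gives 20.7 kcal/mol, 1.0 kcal/mol from the 21.7 kcal/mol at ωB97M-V/def2-TZVP: within that allowance.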